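`[CH2:7]=[N+:3]=[N-:9].C[C:2]1=[CH:4]C1`

C7-C2 and N9-C4 are the two bonds to make in `[CH2:7]=[N+:3]=[N-:9].C[C:2]1=[CH:4]C1>>C[C@:2]12C[C@H:4]1[N:9]=[N:3][CH2:7]2`. As drawn, from left to right, this step is a 1,3-dipolar cycloaddition of a diazo compound to an alkene. The diazo compound is diazomethane: C7 is a methylene carbon with two hydrogens, N3 is the central nitrogen with the formal plus charge, and N9 is the end nitrogen with the formal minus charge. The alkene is a cyclopropene, a ring of three carbons with its double bond between C2 and C4. C2 carries a methyl group, C4 carries one hydrogen, and the third ring carbon is a methylene. As drawn, no bond is lost outright: C2-C4 drops to a single bond, and C7-N3 drops to a single bond. The product is a neutral bicycle with no formal charges. Its five-membered ring of C2, C4, N9, N3 and C7 holds a nitrogen-nitrogen double bond and shares C2-C4 with a three-membered ring. C2 and C4 are both stereocentres in the product. Each reaction energy is taken between the separate, relaxed molecules of the two sides; only the level of the energy changes: the geometries are those of B3LYP-D3(BJ)/def2-SVP; all energies are electronic energies in the gas phase. At M06-2X/def2-TZVP this step's reaction energy is -57.7 kcal/mol; at ωB97M-V/def2-TZVP it is -62.0 kcal/mol: the reaction energy shifts by -4.3 kcal/mol. Over 719 counted steps of this class, the shift has a median of -4.3 kcal/mol, eight of ten from -4.9 kcal/mol to -3.6 kcal/mol; this step, one of those counted, lies inside that span. For a further step of this class, the class's rule gives its reaction energy at ωB97M-V/def2-TZVP as the one at M06-2X/def2-TZVP less 4.3 kcal/mol, usually to within 0.7 kcal/mol (how far the span above reaches from its median); that margin is on the change of level alone. On this step -57.7 kcal/mol less 4.3 kcal/mol gives -62.0 kcal/mol, which is the value computed at ωB97M-V/def2-TZVP to the tenth.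

How often such an estimate holds was counted on some computed cases of the class; for further cases it may hold less often.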